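Exam question: for `C/[N:4]=[C:5](\c1ccccn1)[O:7][c:9]1ccccc1>>C[N:4]([C:5](c1ccccn1)=[O:7])[c:9]1ccccc1`, which bonds change, how high is the barrier and where does the transition state lie?

N4 carries a methyl group and is drawn with a double bond to C5. C5 also carries a pyridyl ring and O7, and O7 carries the phenyl ring through its ipso carbon C9. In the product N4 carries the methyl group, the phenyl ring and C5, and O7 has a double bond to C5. As drawn, from left to right, this step is a Chapman rearrangement. As drawn, C9-N4 forms and C9-O7 breaks. O7-C5 rises to a double bond. C5-N4 drops to a single bond.

The forecaster reasoned that the lone pair on N4 would attack the ipso carbon C9. The forecaster argued that the phenyl ring had no activating substituent, and that the approach of N4 onto C9 would be very bent. The forecaster concluded that these two points would set the height of the barrier. The forecaster reasoned that N4 had to engage the ring before O7 could let go, so C9-N4 should change ahead of C9-O7. The forecaster judged the transfer geometrically demanding and the product much more stable, so the transition state should lie roughly midway. The forecaster expected one concerted passage over a single saddle.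

Now for the path. What follows is electronic energy at B3LYP-D3(BJ)/def2-SVP in the gas phase wherever nothing else is named, with each barrier counted from the minimum at the reactant end of the path. Bond orders are Wiberg bond orders in the IAO basis.

Look at C9 and its two partners, N4 and O7: at 26% of the stretch of the path in which the bonds change the electronic energy at B3LYP-D3(BJ)/def2-SVP in the gas phase is 31.0 kcal/mol above the minimum at the reactant end of the path, with C9-N4 at 2.03 Å (bond order 0.21), C9-O7 at 1.53 Å (0.82).

How high is the barrier? The calculation gives a barrier of 39.1 kcal/mol in electronic energy above the minimum at the reactant end of the path at B3LYP-D3(BJ)/def2-SVP in the gas phase. Beside it stands a barrier of 39.1 kcal/mol in electronic energy above the minimum at the reactant end of the path at ωB97M-V/def2-TZVP//B3LYP-D3(BJ)/def2-SVP in the gas phase. The blind forecast of 42.0 kcal/mol for the barrier in electronic energy above the minimum at the reactant end of the path at B3LYP-D3(BJ)/def2-SVP in the gas phase came out 2.9 kcal/mol too high.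

Where does the transition state lie? The transition state lies at 47% of the stretch of the path in which the bonds change. Regarding its place between the two ends, the blind forecast that the transition state would be central holds: judged by how far the bond changes have come, the transition state is central.

Turning to the two bonds at C9, C9-N4 reaches half of its change at 47% of the stretch of the path in which the bonds change, and C9-O7 reaches half of its change at 52% of that stretch. The blind forecast that C9-N4 would change before C9-O7 along the path stays open: the calculation does not settle it. The forecast that the path would run in one stage holds: the path runs in one stage.

Past the saddle point, look again at C9 with N4 and O7: at 73% of the stretch of the path in which the bonds change the electronic energy at B3LYP-D3(BJ)/def2-SVP in the gas phase is 24.3 kcal/mol above the minimum at the reactant end of the path, with C9-N4 at 1.63 Å (bond order 0.83), C9-O7 at 1.96 Å (0.20). At 73% of that stretch the path is not yet at its end: the energy there lies 42.5 kcal/mol above the minimum at the product end of the path. The whole step has a reaction energy of -18.2 kcal/mol in electronic energy between the minima at the two ends of the path at B3LYP-D3(BJ)/def2-SVP in the gas phase.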